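The question: which bonds change in the step `C=C/[CH:4]=[N+:9](\C)[CH2-:3].COC[CH:6]=[CH2:5]>>C=C[C@@H:4]1[N:9](C)[CH2:3][C@H:6](COC)[CH2:5]1`, what does the transition state look like, and how high is the barrier?

On the left, C4 carries a vinyl group and is doubly bonded to N9, which bears a positive formal charge and a methyl group. N9 is also joined to C3, a bare methylene end with a negative formal charge. In the second molecule, C6 carries the methoxymethyl group, and C5 is the unsubstituted terminal carbon of the double bond. On the right, C4 still carries the vinyl group and C6 the methoxymethyl group, both now on a ring.

The step drawn here, read from left to right, is a 1,3-dipolar cycloaddition of an azomethine ylide to an alkene.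

Partner A is `C=C/[CH:4]=[N+:9](/[CH2-:3])C`, which bears C3, C4 and N9, and partner B is `[CH2:5]=[CH:6]COC`, which bears C5 and C6.

Two bonds form, C4-C5 and C3-C6, and with them a ring of five atoms closes through N9. C4-N9 drops to a single bond, and C5-C6 drops to a single bond.

The forecaster judged partner A a reactive dipole and partner B an unactivated alkene. It reasoned that such a pair would have to cross a barrier above the separated molecules. The forecaster reasoned that the vinyl group on C4 would delocalize charge and leave C4 the less nucleophilic end. The forecaster reasoned that the bare carbon C3 would carry the larger coefficient and lead the bonding. The forecaster expected C3-C6 to be shorter than C4-C5 at the transition state and further along.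

Now the transition state itself. It is endo, and its reacting atoms form a ring of five atoms. For the two new contacts, C4-C5 at the transition state, 2.47 Å, is longer than C3-C6, 2.38 Å. On the distance C4-C5, the blind forecast of 2.40 Å for C4-C5 at the transition state is 0.07 Å shorter than the calculated value and counts as a hit. The forecast of 2.22 Å for C3-C6 is 0.16 Å shorter than the calculated value.

The next matter is bonding at this geometry. By bond order is meant the Wiberg bond order in the IAO basis, by charge the IAO charge, at B3LYP-D3(BJ)/def2-SVP. How far has each new bond come? The bond order of C4-C5 at the transition state, 0.24, and that of C3-C6, 0.28, are about the same. C4-C5 stands at 22% of its change in bond order at the transition state, and C3-C6 stands at 26% of its change in bond order. The blind forecast that C3-C6 would be further along than C4-C5 at the transition state does not hold: at the transition state, C3-C6 and C4-C5 are about equally far along. The step has a synchronicity of 0.91 at the transition state. The bonds inherited from the reactants show a C4-N9 bond order of 1.27 at the transition state, a C5-C6 bond order of 1.64 and an N9-C3 bond order of 1.31. Where does this place the saddle point on the path? The saddle point is early, and the path has a single stage.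

Which partner gives electrons on the way there? Partner A has given up 0.13 e of charge at the transition state, and partner B has taken up 0.13 e of charge at the transition state.

How high is the barrier? The level is ωB97M-V/def2-TZVP//B3LYP-D3(BJ)/def2-SVP in the gas phase, the energies are given in electronic energy and a barrier is counted from the separated molecules, unless something else is named. The calculation finds a barrier of -0.4 kcal/mol in electronic energy above the separated molecules at ωB97M-V/def2-TZVP//B3LYP-D3(BJ)/def2-SVP in the gas phase. Beside it stands a barrier of 3.9 kcal/mol in electronic energy above the complex of the two partners at ωB97M-V/def2-TZVP//B3LYP-D3(BJ)/def2-SVP in the gas phase.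

Counted from the separated molecules this barrier is negative: the two first bind to a complex 4.3 kcal/mol below them, and the saddle point still lies below where they started.

The blind forecast of 11.0 kcal/mol for the barrier in electronic energy above the separated molecules at ωB97M-V/def2-TZVP//B3LYP-D3(BJ)/def2-SVP in the gas phase lies 11.4 kcal/mol over the calculated value.

What does it cost to bend each partner into shape? The electronic distortion energy of partner B at B3LYP-D3(BJ)/def2-SVP in the gas phase, 5.3 kcal/mol, is smaller than that of partner A, 6.5 kcal/mol. Against this cost stands an electronic interaction energy of -14.4 kcal/mol between the two distorted partners at the transition state at B3LYP-D3(BJ)/def2-SVP in the gas phase.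

Where does the step end? The ring product `C=C[C@H]1C[C@@H](COC)CN1C` comes with a reaction energy of -71.6 kcal/mol in electronic energy between the separate, relaxed molecules of the two sides at ωB97M-V/def2-TZVP//B3LYP-D3(BJ)/def2-SVP in the gas phase.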